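`N#CC[C:2](CC#N)=[O+:7][O-:5].N#CCC[NH2:4]`

Two cyanomethyl groups on C2 and a cyanoethyl chain on N4: that is what the drawing puts next to the reacting atoms in `N#CC[C:2](CC#N)=[O+:7][O-:5].N#CCC[NH2:4]>>N#CCC[NH:4][C:2](CC#N)(CC#N)[O:7][OH:5]`. The step drawn here, read from left to right, is an addition of an N-H bond across a carbonyl oxide. On the left stand two separate molecules. One is the carbonyl oxide `N#CC[C:2](CC#N)=[O+:7][O-:5]`, built on the chain C2, O7, O5: C2-O7 is drawn double, O7 has a formal plus charge, and O5, singly bonded to O7 and bonded to nothing else, has a formal minus charge. C2 has no hydrogen on it, and a methylene stands between C2 and each cyano group. The other molecule is the amine `N#CCC[NH2:4]`, uncharged as drawn, with two hydrogens on N4, H4 among them, and two methylenes between N4 and its cyano group. On the right stands one uncharged molecule, `N#CCC[NH:4][C:2](CC#N)(CC#N)[O:7][OH:5]`, with three cyano groups. C2-N4 is a new bond, and O5-H4 is a new bond. N4-H4 breaks: H4 passes from N4 to O5. C2-O7 drops to a single bond, and the formal charges on O7 and O5 are gone. C2 now has four single bonds, and the chain ends at the former H4 on O5.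

Electronic energies in the gas phase are used throughout; both levels are run on one set of geometries, from B3LYP-D3(BJ)/def2-SVP; by reaction energy is meant the difference between the separate, relaxed molecules of the two sides. From M06-2X/def2-TZVP to ωB97M-V/def2-TZVP this step's reaction energy goes from -53.6 kcal/mol to -52.5 kcal/mol: a shift of +1.1 kcal/mol. Within the class, over 41 counted steps, the shift has a median of +0.9 kcal/mol, eight of ten from +0.4 kcal/mol to +1.6 kcal/mol; this step is among those counted and lies inside that span. On a further step of the class, its reaction energy at M06-2X/def2-TZVP plus 0.9 kcal/mol stands for the one at ωB97M-V/def2-TZVP, allowing 0.7 kcal/mol, as far as that span reaches from the median; that margin is on the change of level alone; a margin of more than half the median (0.7 kcal/mol on 0.9 kcal/mol) leaves the sign of the shift settled in eight cases of ten and its size open between +0.4 kcal/mol and +1.6 kcal/mol: what carries over is which way, not how far. For this step the rule yields -53.6 kcal/mol plus 0.9 kcal/mol, that is -52.7 kcal/mol; the calculation at ωB97M-V/def2-TZVP has -52.5 kcal/mol, a gap of 0.2 kcal/mol, inside the margin; taken over unchanged, the value at M06-2X/def2-TZVP would lie 1.1 kcal/mol from the one at ωB97M-V/def2-TZVP.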